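Start with what the forecaster could see, and what it could not. It saw the two structures, the bonds that change, the level, the medium and the question, and it saw no number from the calculation. You start from the same place. Here is the reaction as drawn: `[CH:6]#[N+:7][NH-:1].COC(=O)CC[C:5]#[CH:4]>>COC(=O)CC[c:5]1[nH:1][n:7][cH:6][cH:4]1`.

The step drawn here, read from left to right, is a 1,3-dipolar cycloaddition of a nitrile imine to an alkyne.

Partner A is `[CH:6]#[N+:7][NH-:1]`, which bears N1, C6 and N7, and partner B is `[CH:4]#[C:5]CCC(=O)OC`, which bears C4 and C5.

What can you read off these drawings? N1 sits at one end of partner A, joined to N7, and N7 is joined to C6. Partner B has a triple bond between C4 and C5. C4 carries a hydrogen, and C5 carries a chain of two methylene groups that ends in the ester group. Two bonds form, C6-C4 and N1-C5. That closes a ring of five atoms: N1, N7, C6, C4 and C5. In the product N1 bears a hydrogen, and the ester group stands outside the ring.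

So what did the forecaster make of this? The forecaster reasoned that forming such a product ring would make the step strongly exergonic. It concluded that the transition state should sit early and that both new bonds should still be long there. The forecaster thought the carbon end of the dipole the better partner for the alkyne, and it expected C6-C4 to be clearly shorter than N1-C5 at the transition state. How high should the barrier be, then? The forecaster judged partner A to be a small and highly reactive dipole. It reasoned that such a partner and an early transition state should keep the barrier from the preformed complex down.

Now the calculation. It locates a transition state with a single imaginary frequency of 437i cm-1. The path runs in one stage. What do the atoms do in that mode? Of the stretching of the two forming bonds in the imaginary mode, C6-C4 makes up 58%, and of the stretching of the two forming bonds in the imaginary mode, N1-C5 makes up 42%.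

Watch the lengths next. How long is C6-C4 at the saddle point? The optimised structure has C6-C4 measuring 2.37 Å at the transition state. The forecast of 2.20 Å for C6-C4 turned out 0.17 Å too short.

And the other new bond? The same structure has N1-C5 measuring 2.33 Å. The forecast of 2.50 Å for N1-C5 turned out 0.17 Å too long. Once the ring has closed, you find C6-C4 measuring 1.42 Å at the product end of the path and N1-C5 measuring 1.36 Å.

How far have the bonds come at the saddle point? Charges are IAO charges and bond orders are Wiberg bond orders in the IAO basis, at B3LYP-D3(BJ)/def2-SVP. The two new bonds appear as C6-C4 with a bond order of 0.24 at the transition state and N1-C5 with a bond order of 0.22. The bonds already present in the partners stand at N7-N1 with a bond order of 1.51, C6-N7 with a bond order of 2.14 and C4-C5 with a bond order of 2.63. Now set each new bond against its whole change: C6-C4 stands at 18% of its change in bond order, and N1-C5 stands at 17% of its change in bond order. The two forming bonds have made 17% of their change in bond order on average. The blind forecast that the transition state would be early holds: the transition state is early.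

And the two new bonds side by side? At the transition state, C6-C4 and N1-C5 are about equally far along, with a synchronicity of 0.97 at the transition state.

Now to energy. What does it cost to reach this geometry? Unless something else is named, barriers are counted from the complex of the two partners and given in free energy (harmonic, 1 atm), in the gas phase, at ωB97M-V/def2-TZVP//B3LYP-D3(BJ)/def2-SVP. Each partner has to deform on the way, and the electronic distortion energy of partner A at B3LYP-D3(BJ)/def2-SVP in the gas phase, 11.1 kcal/mol, is larger than that of partner B, 7.5 kcal/mol. Set beside that cost is an electronic interaction energy of -14.6 kcal/mol between the two distorted partners at the transition state at B3LYP-D3(BJ)/def2-SVP in the gas phase. Which frontier pairing has the narrower gap? The gap from the HOMO of partner A to the LUMO of partner B at B3LYP-D3(BJ)/def2-SVP, 6.6 eV, and the gap from the HOMO of partner B to the LUMO of partner A at B3LYP-D3(BJ)/def2-SVP, 6.6 eV, are about the same.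

For the step from end to end, the calculation gives a -99.3 kcal/mol reaction energy at ωB97M-V/def2-TZVP//B3LYP-D3(BJ)/def2-SVP in the gas phase, in free energy (harmonic, 1 atm), between the minima at the two ends of the path.

How high is the climb? A first figure is a barrier of 3.9 kcal/mol at B3LYP-D3(BJ)/def2-SVP in the gas phase, in electronic energy, above the separated molecules. The second figure is a barrier of 16.5 kcal/mol at ωB97M-V/def2-TZVP//B3LYP-D3(BJ)/def2-SVP in the gas phase, in free energy (harmonic, 1 atm), above the complex of the two partners. The blind forecast of 13.0 kcal/mol for the barrier in free energy (harmonic, 1 atm) above the complex of the two partners at ωB97M-V/def2-TZVP//B3LYP-D3(BJ)/def2-SVP in the gas phase turned out 3.5 kcal/mol too low.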